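In `CC(=O)O[C:7]1=[CH:5][CH:3]=[CH:8][C@H:6]1[SiH3:9]>>CC(=O)O[C:7]1=[CH:6][C@H:8]([SiH3:9])[CH:3]=[CH:5]1`, Si9-C8 has to form and Si9-C6 has to break. The step drawn here, read from left to right, is a [1,5]-sigmatropic shift of a silyl group around a cyclopentadiene ring.

The reactant `CC(=O)O[C:7]1=[CH:5][CH:3]=[CH:8][C@H:6]1[SiH3:9]` has a ring of five carbon atoms, and reading around that ring gives C7, C5, C3, C8 and C6 in turn. Its two drawn double bonds are C5-C7 and C8-C3. C6 is the one ring atom that stands in neither of them, and it carries the silyl group, through Si9, and one hydrogen. C6 has two ring neighbours, C7 and C8. C7 bears an acetoxy group, joined to the ring through its single-bonded oxygen, and carries no hydrogen. C8 bears one hydrogen, and so do C5 and C3.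

Of the two neighbours of C6, the drawn product puts silicon on C8, the one with a hydrogen, and the acetoxy group stays on C7. Si9 thus passes from one ring carbon to the next, and the silyl group keeps its three hydrogens. Around the ring, four further bonds change. C6-C7 rises to a double bond. C3-C5 rises to a double bond. C8-C3 drops to a single bond. C5-C7 drops to a single bond.

The product `CC(=O)O[C:7]1=[CH:6][C@H:8]([SiH3:9])[CH:3]=[CH:5]1` again has a ring of five carbon atoms, now read as C7, C6, C8, C3 and C5. In it, C8 is the ring atom that stands in neither double bond, and it carries the silyl group and one hydrogen. C6 has kept its hydrogen and now has a double bond to C7. C7 still bears the acetoxy group and still stands in a double bond, with C6 as its partner in place of C5. The acetoxy group has none of its own bonds among those that change. Beyond the silyl group and the acetoxy group, the ring carries hydrogens alone.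

Counted from the minimum at the reactant end of the path, the energies are electronic, at B3LYP-D3(BJ)/def2-SVP in the gas phase; how far a bond has come is measured by the share made of its change in Wiberg bond order from end to end of the path. 14.0 kcal/mol is the barrier, -1.3 kcal/mol the reaction energy. The saddle point in numbers: Si9-C8 2.16 Å (bond order 0.42) and Si9-C6 2.16 Å (bond order 0.42). On the mean the two forming and breaking bonds have come 50% of their way at the saddle point; the 152 steps of its class computed alike show a median of 51%, eight of ten between 49% and 54%: this step lies at the lower edge of that span, within a point of its end. Cut in two at their median reaction energy, +1.4 kcal/mol, these steps part so: the half with the lower reaction energies has its saddle points at a median of 50%, the other half at 52%: in this class the bonds have come less far at the saddle points of the steps with the lower reaction energies; this step is of the half with the lower reaction energies. Three classes computed alike, in the order of their median reaction energies, each with that median and with the median of how far the bonds have come at its saddle points: 78 steps of the kind a Diels-Alder reaction with an alkyne as the dienophile: -54.9 kcal/mol, 29%; 657 steps of the kind a 1,3-dipolar cycloaddition of a diazo compound to an alkene: -23.3 kcal/mol, 34%; this step's own class, 152 steps: +1.4 kcal/mol, 51%. On a next step of this step's class allow for 3 points to either side of the class's median: eight of ten or more of its steps lie within that; less far the lower that next step's reaction energy. At the more reliable ωB97M-V/def2-TZVP the median reaction energy for the 1,3-dipolar cycloaddition of a diazo compound to an alkene would be about -31 kcal/mol in place of -23.3 kcal/mol.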